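In `CNC(=O)[C@H:6]([O:9][CH:2]=[CH2:7])[CH:1]=[CH2:4]` one carbon carries all the substitution on the reacting atoms. C6 bears the methylamide group, and it also bears O9, C1 and one hydrogen. O9 joins C6 to a vinyl unit made of C2 and C7, and C1 and C4 form a second vinyl unit on C6. Beyond their neighbours in the chain, C2, C7, C1 and C4 carry hydrogen alone. The two methylene ends, C7 and C4, stand at the open ends of a chain of six atoms: C7, C2, O9, C6, C1, C4.

On the boat Z-alkene path the reaction is `CNC(=O)[C@H:6]([O:9][CH:2]=[CH2:7])[CH:1]=[CH2:4]>>CNC(=O)/[CH:6]=[CH:1]\[CH2:4][CH2:7][CH:2]=[O:9]`. C7-C4 forms and O9-C6 breaks. C2-O9 rises to a double bond and C6-C1 rises to a double bond. C7-C2 drops to a single bond and C1-C4 drops to a single bond. These bonds are the same on all four paths. The fork lies in the shape of the ring of six reacting atoms at the transition state, chair or boat, with the amide carbonyl s-cis to the forming C6-C1 double bond in each case, and in the alkene that emerges, `CNC(=O)/C=C\CCC=O` as the Z-alkene or `CNC(=O)/C=C/CCC=O` as the E-alkene. The paths therefore go by four names: boat Z-alkene, chair Z-alkene, boat E-alkene and chair E-alkene.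

The forecaster reasoned that the chair would avoid the eclipsing of the boat. The forecaster expected that both chair paths would lie below both boat paths. Within the chair, an amide on C6 should prefer the pseudo-equatorial position, and that position should deliver the E-alkene. The forecaster argued that forcing the amide pseudo-axial would raise the chair Z-alkene path over the chair E-alkene path. The forecaster reasoned that the boat Z-alkene path would suffer a further contact with the hydrogen on C2, and that it would lie above the boat E-alkene path.

Energies are given in electronic energy at ωB97M-V/def2-TZVP//B3LYP-D3(BJ)/def2-SVP in the gas phase, unless something else is named, and a barrier is counted from the reactant at its lowest located minimum. The blind forecast that the barriers would rise in the order the chair E-alkene path, the chair Z-alkene path, the boat E-alkene path and the boat Z-alkene path holds as far as the calculation tells them apart: in rising order of the barrier in electronic energy above the reactant at its lowest located minimum at ωB97M-V/def2-TZVP//B3LYP-D3(BJ)/def2-SVP in the gas phase: the chair E-alkene path, 32.9 kcal/mol, and the chair Z-alkene path, 33.3 kcal/mol, about the same; the boat E-alkene path, 37.7 kcal/mol, and the boat Z-alkene path, 37.8 kcal/mol, about the same.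

Within the chair pair, the barrier in electronic energy above the reactant at its lowest located minimum at ωB97M-V/def2-TZVP//B3LYP-D3(BJ)/def2-SVP in the gas phase of the chair Z-alkene path and that of the chair E-alkene path lie 0.4 kcal/mol apart, which counts as about the same. The chair E-alkene path and the chair Z-alkene path lie too close to name a winner. Across the two shapes, the barrier in electronic energy above the reactant at its lowest located minimum at ωB97M-V/def2-TZVP//B3LYP-D3(BJ)/def2-SVP in the gas phase of the chair E-alkene path lies 4.8 kcal/mol below that of the boat E-alkene path. The remaining comparison of this kind is with the other boat: the barrier in electronic energy above the reactant at its lowest located minimum at ωB97M-V/def2-TZVP//B3LYP-D3(BJ)/def2-SVP in the gas phase of the chair E-alkene path lies 4.9 kcal/mol below that of the boat Z-alkene path. The reaction energies are a separate matter. In rising order of the reaction energy in electronic energy between the separate, relaxed molecules of the two sides at ωB97M-V/def2-TZVP//B3LYP-D3(BJ)/def2-SVP in the gas phase: the boat Z-alkene path, -18.2 kcal/mol, and the chair Z-alkene path, -18.2 kcal/mol, and the boat E-alkene path, -18.1 kcal/mol, and the chair E-alkene path, -18.1 kcal/mol, about the same.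

The transition states themselves remain to be examined. Bond orders are Wiberg bond orders in the IAO basis, at B3LYP-D3(BJ)/def2-SVP. The forming and the breaking bond can be followed through all four structures. Among the chairs, C7-C4 has covered 26% of the way to its product bond order at the transition state of the chair E-alkene path, and O9-C6 has covered 55% of the way to its product bond order. For the second chair, C7-C4 has covered 27% of the way to its product bond order at the transition state of the chair Z-alkene path, and O9-C6 has covered 52% of the way to its product bond order. Among the boats, C7-C4 has covered 24% of the way to its product bond order at the transition state of the boat E-alkene path, and O9-C6 has covered 62% of the way to its product bond order. The other boat has its own pair of values: C7-C4 has covered 23% of the way to its product bond order at the transition state of the boat Z-alkene path, and O9-C6 has covered 59% of the way to its product bond order.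

Within the chair structures, at the transition state of the chair E-alkene path, C7-C4 is less advanced than O9-C6, and O9-C6 is further along than C7-C4 at the transition state of the chair Z-alkene path. Within the boats, at the transition state of the boat Z-alkene path, O9-C6 is further along than C7-C4, and O9-C6 is further along than C7-C4 at the transition state of the boat E-alkene path. As for where each structure sits along its path, the transition state of the chair Z-alkene path is early, while the transition state of the chair E-alkene path is central. For the boats, the transition state of the boat Z-alkene path is central, and the transition state of the boat E-alkene path is central.

The distances offer a second view of the same structures. In rising order of the length of C7-C4 at the transition state: the chair Z-alkene path, 2.45 Å, and the chair E-alkene path, 2.46 Å, about the same; the boat E-alkene path, 2.54 Å, and the boat Z-alkene path, 2.55 Å, about the same. For the bond that breaks, in rising order of the length of O9-C6 at the transition state: the chair Z-alkene path, 1.89 Å; the chair E-alkene path, 1.96 Å, and the boat Z-alkene path, 1.98 Å, about the same; the boat E-alkene path, 2.03 Å.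

Does the C7-C4 distance at the transition state go along with the barrier?
Among the four paths, in every pair that differs in both, the lower barrier in electronic energy above the reactant at its lowest located minimum at ωB97M-V/def2-TZVP//B3LYP-D3(BJ)/def2-SVP in the gas phase goes with the shorter C7-C4 distance at the transition state.
And the O9-C6 distance?
Among the four paths, in every pair that differs in both, the lower barrier in electronic energy above the reactant at its lowest located minimum at ωB97M-V/def2-TZVP//B3LYP-D3(BJ)/def2-SVP in the gas phase goes with the shorter O9-C6 distance at the transition state; in one further pair the barrier differs though that distance does not.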